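The forecaster saw the structures, the bonds that change, the level and the medium, and it saw no number of the calculation: no energy, no length, no bond order. Drawn out, the step is `C[C:6](C)=[CH:7]O.C=[CH:2][NH2:4]>>C=[CH:2][C:6](C)(C)[C@@H:7](O)[NH2:4]`. Here partner A is `C=[CH:2][NH2:4]`, which bears C2 and N4, and partner B is `C[C:6](C)=[CH:7]O`, which bears C6 and C7. Reading the drawing: C6 carries two methyl groups, C7 carries the hydroxyl group, and N4 starts on C2. Two bonds form, C6-C2 and C7-N4, and N4-C2 breaks. The C6-C7 double bond drops to a single bond. C2 keeps its double bond to the methylene end, so the vinyl group of the product is the one that partner A brought. C6 ends up with two methyls, the vinyl group and C7, while C7 ends up with hydroxyl, amino and one hydrogen. The reacting atoms form a ring of four atoms, C6, C2, N4 and C7.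

The forecaster pictured C6 attacking C2 and the nitrogen swinging across to C7. It judged a four-centre shift of this kind unfavourable. Bridging two carbons at once and poor orbital overlap should make the shift costly. The forecaster thought the polar groups would soften this only in part. The loss of enol conjugation and the four-membered array should still cost energy. From these costs the forecaster guessed a figure for the barrier. For the geometry it pictured the nitrogen between its old and new carbons. It expected N4-C2 to be stretched past its normal length. It thought C7-N4 would be the longer of the two, since oxygen stabilisation should let the new bond lag behind the old one. With the carbon-carbon bond substantially formed and both nitrogen-carbon distances comparable, the saddle point should be central.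

Now the calculation. The optimised saddle point has a single imaginary frequency of 470i cm-1. Along that mode, C7-N4 makes up 81% of the stretching of the three forming and breaking bonds in the imaginary mode; C6-C2 makes up 15% of the stretching of the three forming and breaking bonds in the imaginary mode; N4-C2 makes up 4% of the stretching of the three forming and breaking bonds in the imaginary mode. The carbon-carbon contact in the ring stands at C6-C2 at 1.75 Å at the transition state, on its way to C6-C2 at 1.51 Å at the product end of the path. The new bond to nitrogen has C7-N4 at 1.89 Å at the transition state, on its way to C7-N4 at 1.44 Å at the product end of the path. The blind forecast of 2.05 Å for C7-N4 at the transition state is 0.16 Å longer than the calculated value. The bond that breaks starts from N4-C2 at 1.38 Å at the reactant end of the path and reaches N4-C2 at 1.51 Å at the transition state. The forecast of 1.95 Å for N4-C2 is 0.44 Å longer than the calculated value.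

How far has each bond come at the saddle point? For this question, the bond orders are of Wiberg's kind, in the IAO basis and the charges are IAO charges. The ring carries a bond order of 0.68 for C6-C2 at the transition state, a bond order of 0.50 for C7-N4 and a bond order of 0.89 for N4-C2. The old double bond of partner B stands at a bond order of 1.07 for C6-C7. C6-C2 has made 68% of its change in bond order; C7-N4 has made 48% of its change in bond order; N4-C2 has made 25% of its change in bond order. Along the path C7-N4 changes before N4-C2, and along the path N4-C2 lags behind C6-C2. The forecaster's guess that the new C7-N4 bond would lag behind the old N4-C2 bond does not hold. Along the path the bonds change in one stage. On average the three forming and breaking bonds stand at 47% of their change in bond order at the transition state. The blind forecast that the transition state would be central holds: the saddle point is central.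

That leaves the energy. For this part, what follows is electronic energy at B3LYP-D3(BJ)/def2-SVP in the gas phase wherever nothing else is named, with each barrier counted from the separated molecules. The separated partners come first, with the HOMO of partner A at -5.5 eV at B3LYP-D3(BJ)/def2-SVP and the HOMO of partner B at -5.8 eV at B3LYP-D3(BJ)/def2-SVP as their frontier levels on the filled side. The gap from the HOMO of partner A to the LUMO of partner B at B3LYP-D3(BJ)/def2-SVP, 6.6 eV, is smaller than the gap from the HOMO of partner B to the LUMO of partner A at B3LYP-D3(BJ)/def2-SVP, 6.9 eV. Two cross-checks on the same geometries come next. One has a barrier in electronic energy above the separated molecules at M06-2X/def2-TZVP//B3LYP-D3(BJ)/def2-SVP in the gas phase that comes to 60.3 kcal/mol. The other has a barrier in electronic energy above the separated molecules at ωB97M-V/def2-TZVP//B3LYP-D3(BJ)/def2-SVP in the gas phase that comes to 59.5 kcal/mol. Back at the home level, the cost splits into distortion and interaction: the 37.9 kcal/mol of electronic energy to distort partner A, the 29.0 kcal/mol of electronic energy to distort partner B and the electronic interaction energy of -10.5 kcal/mol between them add up to the barrier of 56.4 kcal/mol in electronic energy above the separated molecules at B3LYP-D3(BJ)/def2-SVP in the gas phase. The blind forecast of 50.0 kcal/mol for the barrier in electronic energy above the separated molecules at B3LYP-D3(BJ)/def2-SVP in the gas phase lies 6.4 kcal/mol under the calculated value.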